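On first seeing the two structures, the forecaster thought of a carbon-hydrogen bond being added across a carbonyl group in one four-membered ring of reacting atoms. The forecaster reasoned that such a small ring would be a cramped place for a hydrogen to be handed over. It reasoned that a neutral addition of this kind with no catalyst should be hard, and that the barrier should be large.

The forecaster then weighed the substituents. It reasoned that the two hydroxyl groups on the donor carbon should help that carbon give up its hydrogen. To the forecaster the amide carbonyl was a poor partner, and it argued that the nitrogen lone pair would take away positive character from the carbonyl carbon. The forecaster concluded that these effects would shift the barrier but should leave it above that of ordinary additions.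

For the geometry, the forecaster pictured the hydrogen roughly between its two partners, and it expected the hydrogen to lean slightly toward oxygen. It thought that the donor carbon would grip the hydrogen weakly. The forecaster judged that the product would differ from the reactants by a small energy, and it guessed that the transition state would be central.

Now the structures themselves. The reactants are `CN[CH:7]=[O:1]` and `C[CH:3](O)O`, and the single product is `CN[CH:7]([OH:1])[C:3](C)(O)O`. Set side by side, the drawings show four changes. C3-C7 forms, H3-O1 forms, C3-H3 breaks, and C7-O1 drops to a single bond. The four atoms C3, H3, O1 and C7 make up the ring at the transition state.

The RGD1 data set gives the saddle point and the energies: electronic energies at B3LYP-D3/TZVP in the gas phase, each side as the set optimised it, each molecule on its own. Ours, on the set's geometries, are the bond orders (Wiberg, IAO basis) and the IAO charges, at B3LYP-D3(BJ)/def2-SVP. The set assigned the saddle point to this reaction with a trained classifier, and it reports no path followed from it at a DFT level.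

A practical reader wants the distances in that ring, and the calculation gives lengths of 2.41 Å for C3-C7 and 1.11 Å for H3-O1 and 1.67 Å for C3-H3 at the transition state. The bond orders tell how much bonding stands behind those distances. For the hydrogen the calculation finds a bond order of 0.25 for C3-H3 and a bond order of 0.50 for H3-O1. Between the two carbons it finds a bond order of 0.20 for C3-C7, and the carbonyl keeps a bond order of 1.16 for C7-O1. On the two forming bonds: at the transition state, H3-O1 is further along than C3-C7. As shares of each bond's change, C3-H3 has made 73% of its change in bond order at the transition state, and H3-O1 has made 61% of its change in bond order. For the carbon-carbon bond, C3-C7 has made 22% of its change in bond order. Over the whole ring, on average the three forming and breaking bonds stand at 52% of their change in bond order.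

The charges describe the hydrogen in the ring. The calculation puts a charge of 0.32 e on H3 and a charge of -0.55 e on O1. The two carbons carry a charge of 0.07 e on C3 and a charge of 0.31 e on C7.

Then the energies. The calculation gives a barrier above the separate reactants that comes to 72.8 kcal/mol. For the balance between the two sides it gives a reaction energy that comes to -0.7 kcal/mol. The way back shows a 73.6 kcal/mol reverse barrier above the product.

That leaves the items to be checked one by one. On the height of the climb: the blind forecast of 58.0 kcal/mol for the barrier was 14.8 kcal/mol too low. On the bond to oxygen: the blind forecast of 1.25 Å for H3-O1 at the transition state was 0.14 Å too long, which counts as a hit. On the bond from carbon to hydrogen: the forecast of 1.40 Å for C3-H3 was 0.27 Å too short. On the position of the saddle point: the blind forecast that the transition state would be central holds: this is a central transition state.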